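`N#CC1CC[C:8](=[O+:9][O-:5])CC1`

Student: How does the oxygen chain on this ring carbon close up, and how far is the barrier of that closure corrected?

Tutor: On C8 sit two ring methylene groups and O9, and O9 carries O5 at the end of the chain, as drawn in `N#CC1CC[C:8](=[O+:9][O-:5])CC1>>N#CC1CC[C:8]2(CC1)[O:9][O:5]2`.

The step drawn here, read from left to right, is a closure of a carbonyl oxide to a dioxirane.

The reactant has a six-membered carbon ring. A cyano group sits on the ring carbon across from C8. C8 bears no hydrogen and is doubly bonded to O9. O9 bears a formal positive charge, and O5, singly bonded to O9, bears a formal negative charge. In the step, C8-O5 forms, joining the terminal oxygen to C8. C8-O9 drops to a single bond. The product has a three-membered ring of one carbon and two oxygens, sharing one atom with the six-membered ring. C8 now bears two oxygens and two ring carbons, and neither oxygen carries a formal charge.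

Both barriers start from the reactant at its lowest located minimum; B3LYP-D3(BJ)/def2-SVP, gas phase, is the level of geometries, harmonic frequencies and energies alike; in this class one molecule passes through the saddle point. Vibrations keep half a quantum each even at absolute zero: the zero-point energy; its change on the way to the saddle point goes into the barrier. The electronic barrier of this step, 22.2 kcal/mol, becomes 21.3 kcal/mol with zero-point energy: the correction amounts to -0.9 kcal/mol. In the 32 steps counted for this class the median correction is -0.9 kcal/mol, four in five from -1.4 kcal/mol to -0.7 kcal/mol; this step's correction lies inside that range. On a further step of the class take 0.9 kcal/mol off the electronic barrier and keep a margin of 0.5 kcal/mol: that held in at least four of five counted steps. Here: 22.2 kcal/mol less 0.9 kcal/mol leaves 21.3 kcal/mol, against 21.3 kcal/mol computed: 0.0 kcal/mol apart, inside the margin.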